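Question: for the rearrangement `C=[C:5](N[C:8](N)=[O:2])[C:9](C)=O>>C=[C:5]1N[C:8]1(N)[O:2][C:9](C)=O`, where along the path does the transition state lie, how high is it, and what can be said about the sequence of the bond changes?

Start with the reactant as drawn, `C=[C:5](N[C:8](N)=[O:2])[C:9](C)=O`. C5 is an alkene carbon that carries a terminal methylene group, a nitrogen with one hydrogen, and the acetyl carbon C9. That nitrogen links C5 to C8, the carbonyl carbon of a urea unit, which also bears an amino group and the oxygen O2. C9 carries a methyl group and its own carbonyl oxygen. In the product, `C=[C:5]1N[C:8]1(N)[O:2][C:9](C)=O`, C5, the nitrogen and C8 make up a three-membered ring, the methylene group stays on C5, and C8 holds the amino group and O2. The bond C8-C5 forms. The bond C9-O2 forms as well, which turns the acetyl group into an ester. The bond C9-C5 breaks. The bond C8-O2 drops to a single bond. The reacting atoms C5, C8, O2 and C9 are joined in a ring of four atoms at the transition state.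

What would one expect from the structures alone? The forecaster reasoned that several bond changes are packed into one transition state, that conjugation would be given up and that a small ring would be created, so the barrier should be very high. On the sequence, the forecaster pictured C5 as the nucleophile that would attack C8. It reasoned that this attack should push electron density onto O2, and that only then would O2 reach over to C9 while C9 leaves C5. C8-C5 was therefore expected to change before C9-O2. The forecaster concluded that the two groups of events would be separated while sharing one saddle, so that the path would run in two stages. The forecaster thought the step should be strongly endothermic, and it expected a late transition state that would look like the product.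

Now follow the computed path from the reactant end. Two conventions come before the numbers: the level is B3LYP-D3(BJ)/def2-SVP in the gas phase and the energies are given in electronic energy, unless something else is named; a barrier is counted from the minimum at the reactant end of the path. In addition, bond orders are Wiberg bond orders in the IAO basis and charges are IAO charges.

The place to look at is the middle of the stretch, where the changing bonds can be inspected side by side: at 50% of the stretch of the path in which the bonds change the electronic energy at B3LYP-D3(BJ)/def2-SVP in the gas phase is 86.4 kcal/mol above the minimum at the reactant end of the path, with C8-C5 at 1.97 Å (bond order 0.16), C9-O2 at 1.64 Å (0.52), C9-C5 at 1.99 Å (0.54).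

Where is the saddle point relative to this? In the calculation, the transition state lies at 61% of the stretch of the path in which the bonds change. As to its position, the blind forecast that the transition state would be late does not hold: judged by how far the bond changes have come, the transition state is central.

The height of the climb comes out as a barrier of 92.5 kcal/mol in electronic energy above the minimum at the reactant end of the path at B3LYP-D3(BJ)/def2-SVP in the gas phase. A single-point energy on the same geometry yields a barrier of 89.8 kcal/mol in electronic energy above the minimum at the reactant end of the path at ωB97M-V/def2-TZVP//B3LYP-D3(BJ)/def2-SVP in the gas phase. Concerning the height: the blind forecast of 60.0 kcal/mol for the barrier in electronic energy above the minimum at the reactant end of the path at B3LYP-D3(BJ)/def2-SVP in the gas phase came out 32.5 kcal/mol too low.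

On the product side of the path, the things to look at are the new carbon-carbon contact and the departing acetyl carbon: at 76% of the stretch of the path in which the bonds change the electronic energy at B3LYP-D3(BJ)/def2-SVP in the gas phase is 84.4 kcal/mol above the minimum at the reactant end of the path, with C8-C5 at 1.71 Å (bond order 0.68), C9-O2 at 1.46 Å (0.83), C9-C5 at 2.28 Å (0.11).

That leaves the sequence and the shape of the path. At the saddle itself, at the transition state, C8-C5 is less advanced than C9-O2. The blind forecast that C8-C5 would change before C9-O2 along the path has the numbers leaning against it: they put C9-O2 ahead, though not by enough on every measure for a firm call. For the shape of the path, the forecast that the path would run in two stages does not hold: the path runs in one stage.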